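As drawn, the reactant `C[CH2:8][N:7](N)[C:6](N)=O` has a nitrogen, N7, with three groups on it: an ethyl group, an amino group and a carbonyl carbon, C6. Besides N7, C6 carries the carbonyl oxygen and a second amino group, and this makes the reactant a urea with both an ethyl and an amino group on one of its nitrogens. The ethyl group is joined to N7 through C8, a methylene carbon that bears a methyl group and two hydrogens, one of them named H8. The whole step, with its labels, is `C[CH2:8][N:7](N)[C:6](N)=O>>C/[CH:8]=[N:7]\N.N[CH:6]=O`. A class means here the same pattern of bonds that form, break or change their order, between the same elements; its members are steps of two public data sets, computed anew.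

One molecule goes in and two come out, with no other reagent on either side. H8 is handed across from carbon to carbon: C8-H8 breaks and C6-H8 forms. N7-C6 breaks as well, and this separates the carbonyl carbon from the nitrogen that held it. At the saddle point, the reacting atoms C8, N7, C6 and H8 form a ring of four atoms. No bond to either amino group changes, the carbon-oxygen double bond stays as drawn, and C8 keeps its methyl group.

New in `C/[CH:8]=[N:7]\N`, the hydrazone of acetaldehyde, is the double bond between C8 and N7: C8 now bears one hydrogen beside its methyl group, and N7 bears the amino group alone. New in `N[CH:6]=O`, formamide, is the hydrogen on C6, which now stands where N7 stood.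

Counted from the minimum at the reactant end of the path: electronic energies, gas phase, geometries from B3LYP-D3(BJ)/def2-SVP throughout. The barrier of this step: 92.2 kcal/mol at M06-2X/def2-TZVP; 90.8 kcal/mol at ωB97M-V/def2-TZVP; the move, -1.4 kcal/mol. In its class, 86 steps computed alike, the same change comes to -1.1 kcal/mol in the median and to between -2.0 kcal/mol and -0.3 kcal/mol in eight of ten: this step lies inside that span. For a next step of this class computed alike: add the class's median to the barrier at M06-2X/def2-TZVP and allow for 0.9 kcal/mol: in eight of ten or more of these steps the sum lay that near the barrier at ωB97M-V/def2-TZVP. On this step itself 92.2 kcal/mol with the median added gives 91.1 kcal/mol, 0.3 kcal/mol from the 90.8 kcal/mol at ωB97M-V/def2-TZVP: within that allowance; without the median added the miss is 1.4 kcal/mol; this step is one of the 86 steps counted.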